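I start from the drawing: `CC(C)[C:8]#[N+:2][O-:7].C[N:5]=[CH2:1]>>CC(C)[C:8]1=[N:2][O:7][CH2:1][N:5]1C`. An isopropyl group sits on C8, and C8 is bonded to N2, which carries the positive charge. N2 is bonded to O7, which carries the negative charge. On the other partner a methyl group sits on N5, and N5 is doubly bonded to C1, a methylene end. Two bonds form: C8-N5 and O7-C1. N5-C1 drops to a single bond, and C8-N2 drops from a triple to a double bond. The product holds a five-membered ring of C8, N2, O7, C1 and N5.

The step drawn here, read from left to right, is a 1,3-dipolar cycloaddition of a nitrile oxide to an imine.

I put three questions to this step. How high is the saddle point? In which kind of energy do I quote it? From which zero do I count it?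

I fix the convention now: energies are given in electronic energy at ωB97M-V/def2-TZVP//B3LYP-D3(BJ)/def2-SVP in the gas phase and a barrier is counted from the separated molecules, unless something else is named. I begin with the bare electronic energy, where the step has a barrier of 10.5 kcal/mol above the separated molecules, in electronic energy at ωB97M-V/def2-TZVP//B3LYP-D3(BJ)/def2-SVP in the gas phase.

Zero-point energy is the vibrational energy that a molecule keeps even in its lowest state. With that term included, the step has a barrier of 11.6 kcal/mol above the separated molecules, in electronic energy with zero-point energy at ωB97M-V/def2-TZVP//B3LYP-D3(BJ)/def2-SVP in the gas phase. Enthalpy is my next stop, and there the step has a barrier of 11.0 kcal/mol above the separated molecules, in enthalpy at ωB97M-V/def2-TZVP//B3LYP-D3(BJ)/def2-SVP in the gas phase. Now I move to free energy, where the step has a barrier of 23.4 kcal/mol above the separated molecules, in free energy (harmonic, 1 atm) at ωB97M-V/def2-TZVP//B3LYP-D3(BJ)/def2-SVP in the gas phase. I give the low modes their own treatment, and the step has a barrier of 24.0 kcal/mol above the separated molecules, in free energy (low modes after Grimme, 1 atm) at ωB97M-V/def2-TZVP//B3LYP-D3(BJ)/def2-SVP in the gas phase.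

The last switch is the standard state. In the harmonic treatment the step now has a barrier of 21.5 kcal/mol above the separated molecules, in free energy (harmonic, 1 M) at ωB97M-V/def2-TZVP//B3LYP-D3(BJ)/def2-SVP in the gas phase. With the low modes after Grimme, it has a barrier of 22.1 kcal/mol above the separated molecules, in free energy (low modes after Grimme, 1 M) at ωB97M-V/def2-TZVP//B3LYP-D3(BJ)/def2-SVP in the gas phase.

Now the zero. Everything so far starts from the separated molecules. The two partners also form a complex, and I take that minimum as my new start. Counted from there, the step has a barrier of 15.6 kcal/mol above the complex of the two partners, in electronic energy at ωB97M-V/def2-TZVP//B3LYP-D3(BJ)/def2-SVP in the gas phase. In free energy, the same start gives a barrier of 18.3 kcal/mol above the complex of the two partners, in free energy (harmonic, 1 M) at ωB97M-V/def2-TZVP//B3LYP-D3(BJ)/def2-SVP in the gas phase. Counted from the complex of the two partners the barrier in electronic energy at B3LYP-D3(BJ)/def2-SVP in the gas phase is 7.1 kcal/mol higher than counted from the separated molecules. One caution: in a basis of this size each partner borrows the other's basis functions once the two are close, which lowers the complex and the transition state by a few kcal/mol against the separated molecules (basis-set superposition).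

Where does the step lead? The path has a reaction energy of -34.2 kcal/mol between the minima at the two ends of the path, in electronic energy at B3LYP-D3(BJ)/def2-SVP in the gas phase. The step has a reaction energy of -40.8 kcal/mol between the minima at the two ends of the path, in electronic energy at ωB97M-V/def2-TZVP//B3LYP-D3(BJ)/def2-SVP in the gas phase.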